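Look first at what is drawn: `COC[C:1](COC)=[S+:8][O-:2]` and `N#CC[C:1](CC#N)=[S+:8][O-:2]`. In each, C1 is double-bonded to a positively charged S8, and S8 carries a negatively charged O2. Each meets the same partner, `CC#CBr`. What sits on C1? In one member you find two methoxymethyl groups, in the other two cyanomethyl groups, and in both a methylene stands between C1 and the methoxy or cyano end. Nothing else differs.

Now read the reaction, `COC[C:1](COC)=[S+:8][O-:2].C[C:9]#[C:6]Br>>COC[C:1]1(COC)[S:8][O:2][C:9](C)=[C:6]1Br`. Two new bonds are needed, C1-C6 and O2-C9, and the product has a ring of five atoms. C1-S8 drops to a single bond, and C6-C9 drops to a double bond. C1 gains a bond in this reaction. The varied groups stand right on that atom.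

What would you expect from the structures alone? The forecaster reasoned that the positive charge on sulfur would fade on the way to the ring. It reasoned that a group pulling electron density from C1 would destabilize the starting dipole more than the transition state. The forecaster judged cyanomethyl a considerably stronger withdrawer than methoxymethyl. It expected the cyanomethyl groups to raise the reactant more than the transition state and to shrink the barrier. The forecaster thought that the bent methoxymethyl arms would sit closer to the approaching carbon. The forecaster concluded that the cyanomethyl member would have the lower barrier, and it guessed a size for the gap.

Unless something else is named, an energy here is an electronic energy at ωB97M-V/def2-TZVP on geometries from B3LYP-D3(BJ)/def2-SVP in the gas phase, and a barrier is counted from the separated molecules. On the direction of the effect: the blind forecast that the cyanomethyl member would have the lower barrier does not hold: the barrier in electronic energy above the separated molecules at ωB97M-V/def2-TZVP//B3LYP-D3(BJ)/def2-SVP in the gas phase for the cyanomethyl member, 20.9 kcal/mol, is higher than that for the methoxymethyl member, 18.5 kcal/mol. The blind forecast of 1.5 kcal/mol for the gap by which the cyanomethyl member would lie below the other, both barriers taken in electronic energy above the separated molecules at ωB97M-V/def2-TZVP//B3LYP-D3(BJ)/def2-SVP in the gas phase, came out 3.9 kcal/mol too large. The barrier in electronic energy above the separated molecules at ωB97M-V/def2-TZVP//B3LYP-D3(BJ)/def2-SVP in the gas phase of the methoxymethyl member lies 2.4 kcal/mol below that of the cyanomethyl member.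

What do the two transition states look like, then? Charges are IAO charges and bond orders are Wiberg bond orders in the IAO basis, at B3LYP-D3(BJ)/def2-SVP. Where on the path do they stand? The transition state is early in both members. The varied groups stand on C1. The next bond to ask about is C1-C6, and then O2-C9. The two members are about the same in the C1-C6 distance, the O2-C9 distance, the charge on O2, the charge on C6 and the charge on C9, all at the transition state.

And C1 itself, the atom that carries the change? The charge on C1 at the transition state of the methoxymethyl member, -0.15 e, is more negative than that at the transition state of the cyanomethyl member, -0.11 e.

Where does the step end? Each member closes its ring, giving `COCC1(COC)SOC(C)=C1Br` and `CC1=C(Br)C(CC#N)(CC#N)SO1`. The reaction energy in electronic energy between the separate, relaxed molecules of the two sides at ωB97M-V/def2-TZVP//B3LYP-D3(BJ)/def2-SVP in the gas phase for the cyanomethyl member, -60.1 kcal/mol, and that for the methoxymethyl member, -59.7 kcal/mol, are about the same.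

Last, how do the barriers look at the geometry's own level? The barrier in electronic energy above the separated molecules at B3LYP-D3(BJ)/def2-SVP in the gas phase for the cyanomethyl member, 10.3 kcal/mol, is higher than that for the methoxymethyl member, 7.8 kcal/mol.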